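`CO[C:2]1=[CH:4][C:3](=O)[C@H:7]1C>>CO/[C:2]([CH:4]=[C:3]=O)=[CH:7]\C`

`C[C@H:7]1[C:3](=O)[CH:4]=[C:2]1c1ccc(C(F)(F)F)cc1>>C/[CH:7]=[C:2](\c1ccc(C(F)(F)F)cc1)[CH:4]=[C:3]=O`

One class holds both reactions shown: taken from left to right as drawn, either one is an electrocyclic ring opening of a cyclobutenone to a vinylketene.

Same in both reactions: the left-hand side is a cyclobutenone, a ring of four carbons with one ring carbonyl and a methyl group on the ring carbon next to it, and the right-hand side is an open-chain vinylketene. Going around the ring, the atoms are C2, C4, C3 and C7, and C7 is bonded back to C2. On the left-hand side, C3 carries the carbonyl oxygen, C7 carries a hydrogen and the methyl group, and C2 and C4 share the ring double bond.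

The drawn change is the same for both members. C3-C7 breaks, and no new connection appears between atoms that were unbonded on the left-hand side. C2-C7 rises to a double bond, C3-C4 rises to a double bond, and C2-C4 drops to a single bond. The right-hand chain reads: C7 double-bonded to C2, C2 singly bonded to C4, C4 double-bonded to C3, C3 double-bonded to the oxygen.

The one group that changes sits on C2. In the methoxy member it is a methoxy group, bound through its oxygen; in the 4-(trifluoromethyl)phenyl member it is a 4-(trifluoromethyl)phenyl group, bound through a carbon of its benzene ring. On both sides it stands directly on C2, an atom whose bonds change. C2 is bonded to C7, one end of the bond that breaks, and is itself neither end of that bond.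

Right-hand side less left-hand side, taken between the reactant and the product, each at its lowest located minimum: that is either member's reaction energy; structures are not part of the comparison: reactants and products are those of B3LYP-D3(BJ)/def2-SVP, and so are the harmonic frequencies; lower means more negative or less positive, and a lower member is named only where the two differ by more than 1.0 kcal/mol; the level B3LYP-D3(BJ)/def2-SVP and the gas phase are common to the four reaction energies; in the zero-point-corrected energy each molecule's electronic energy is raised by the zero-point energy of its harmonic vibrations.

The methoxy member has a reaction energy of 5.1 kcal/mol in electronic energy, the 4-(trifluoromethyl)phenyl member one of 0.0 kcal/mol, so that the 4-(trifluoromethyl)phenyl member lies 5.1 kcal/mol lower.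

In the zero-point-corrected energy the reaction energy of the methoxy member is 3.4 kcal/mol and that of the 4-(trifluoromethyl)phenyl member -1.2 kcal/mol; the difference comes to 4.6 kcal/mol, and the lower value belongs to the 4-(trifluoromethyl)phenyl member.

Run the 4-(trifluoromethyl)phenyl member's reaction forwards and the methoxy member's backwards, on paper: the energy of that exchange is the 4-(trifluoromethyl)phenyl member's reaction energy less the methoxy member's.

The methoxy member's reaction energy shifts by -1.7 kcal/mol between electronic energy and the zero-point-corrected energy; the 4-(trifluoromethyl)phenyl member's shifts by -1.2 kcal/mol; the difference between the two changes by 0.5 kcal/mol, from -5.1 kcal/mol to -4.6 kcal/mol.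

For this class the count runs over 275 pairs, which draw on 256 reactions: one reaction energy shifts by 1.1 kcal/mol and a pair's difference by 0.2 kcal/mol (median sizes); in eight pairs out of ten the difference changes by 0.4 kcal/mol at most; ranking is possible in electronic energy for 198 pairs: in the zero-point-corrected energy the ranking comes out the same in 193, opposite in none, too close to call in 5; this pair is part of that count.

For a pair of the class that was not counted, the difference in the zero-point-corrected energy can be put equal to the one in electronic energy, a rule that is off by 0.4 kcal/mol or less eight times out of ten; in 193 of the 198 ranked pairs the lower member stays the same; one reaction energy alone shifts by 1.1 kcal/mol in the median, at least double the 0.2 kcal/mol of a difference; the 0.4 kcal/mol reflects how the differences scatter, not how accurate the harmonic treatment is.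

For this pair the rule is off by 0.5 kcal/mol, a miss outside the 0.4 kcal/mol that covers eight pairs in ten; the 4-(trifluoromethyl)phenyl member stays the lower member, in electronic energy and in the zero-point-corrected energy.

How often such an estimate holds was counted on some computed cases of the class; for further cases it may hold less often.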